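`C[Se@:8]([CH2:2][CH3:5])=[O:7]`

Notes to self on the selenoxide elimination step. The ring in which everything happens has five atoms: Se8, O7, H5, C5 and C2. Written out with labels the step is `C[Se@:8]([CH2:2][CH3:5])=[O:7]>>[CH2:5]=[CH2:2].C[Se:8][OH:7]`, starting from `CC[Se@@](C)=O` and ending in `C=C` plus `C[Se]O`.

Reading the drawing: O7 sits on Se8, Se8 carries C2, C2 carries C5, and H5 is one of the hydrogens on C5. Going round the ring, H5-O7 forms, H5-C5 breaks and C2-Se8 breaks. C5-C2 rises to a double bond, and Se8-O7 drops to a single bond. The other group on Se8 is a methyl group, which stays where it is. There are no further substituents on C2 or C5, only hydrogens.

The open questions. Does the hydrogen leave carbon and arrive at oxygen in a single motion, or is there a gap? How stretched are the three bonds at the saddle point? Where between the two ends does the saddle point lie?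

On the hydrogen transfer: along the path H5-C5 and H5-O7 change together. For the overall form of the path, the path runs in one stage.

Geometry next. The starting values are an H5-C5 distance of 1.10 Å at the reactant end of the path and a C2-Se8 distance of 2.01 Å. The saddle point shows H5-O7 at 1.29 Å and H5-C5 at 1.33 Å and C2-Se8 at 2.48 Å at the transition state.

How far has each bond come? By bond order, H5-O7 has come 48% of the way from its reactant to its product Wiberg bond order, and H5-C5 has come 49% of the way from its reactant to its product Wiberg bond order. For the bond to selenium, C2-Se8 has come 46% of the way from its reactant to its product Wiberg bond order. The calculation also gives a synchronicity of 0.98 at the transition state. As for position, this is a central transition state.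

What about the two bonds that only change order? The calculation gives a Wiberg bond order (IAO basis) of 1.37 for C5-C2 at the transition state and a Wiberg bond order (IAO basis) of 1.09 for Se8-O7.

Where does the charge on selenium and oxygen go? Selenium starts with an IAO charge of 1.08 e on Se8 at the reactant end of the path and has an IAO charge of 0.71 e on Se8 at the transition state. Oxygen starts with an IAO charge of -0.87 e on O7 at the reactant end of the path and has an IAO charge of -0.71 e on O7 at the transition state.

Now the energies, all at B3LYP-D3(BJ)/def2-SVP in the gas phase. This level gives a barrier of 18.9 kcal/mol in electronic energy above the minimum at the reactant end of the path. The step ends with a reaction energy of -1.3 kcal/mol in electronic energy.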